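Let's start with the ring of five reacting atoms at the saddle point, and you can read them off the reaction as drawn: `C1CC1[C:3]#[N+:4][O-:1].CCO[C:5]#[CH:2]>>CCO[c:5]1[o:1][n:4][c:3](C2CC2)[cH:2]1`. Three of the atoms, O1, N4 and C3, come from `[O-:1][N+:4]#[C:3]C1CC1`, where C3 also carries the cyclopropyl group. The other two, C2 and C5, come from `[CH:2]#[C:5]OCC`, where C2 is the terminal carbon with its hydrogen and C5 carries the ethoxy group.

Which bonds have to form? There are two, C3-C2 and O1-C5. The step drawn here, read from left to right, is a 1,3-dipolar cycloaddition of a nitrile oxide to an alkyne. Look at the right-hand side, `CCO[c:5]1[cH:2][c:3](C2CC2)[n:4][o:1]1`: C3-N4 and C2-C5, each drawn as a triple bond on the left, now stand as bonds of the product ring.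

Where do the structures come from? The saddle point and the minima on both sides were optimised at B3LYP-D3(BJ)/def2-SVP. You keep those structures and take a single-point energy at three further levels. That leaves two open questions for you. How high is the barrier at each level? And how far does each level stand from the geometry's own?

For the energies that come now, the level is B3LYP-D3(BJ)/def2-SVP in the gas phase, the energies are given in electronic energy and a barrier is counted from the separated molecules, unless something else is named.

Take the differences first. Begin with the level that shares its functional with the geometry's own level and differs in its basis set: set against B3LYP-D3(BJ)/def2-SVP, B3LYP-D3(BJ)/6-31G(d)//B3LYP-D3(BJ)/def2-SVP lowers the barrier, counted from the separated molecules, by 1.5 kcal/mol; both barriers are in electronic energy in the gas phase. Next, you change the functional and the basis set at once: set against B3LYP-D3(BJ)/def2-SVP, PBE0-D3(BJ)/def2-TZVP//B3LYP-D3(BJ)/def2-SVP raises the barrier, counted from the separated molecules, by 2.9 kcal/mol; both barriers are in electronic energy in the gas phase. The last single point again brings another functional and another basis set: set against B3LYP-D3(BJ)/def2-SVP, ωB97X-D/6-311+G(d,p)//B3LYP-D3(BJ)/def2-SVP raises the barrier, counted from the separated molecules, by 5.4 kcal/mol; both barriers are in electronic energy in the gas phase.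

What about the heights themselves? Start from the geometry's own level and keep the same order: the barrier in electronic energy above the separated molecules in the gas phase, always with the saddle point and the minima on both sides as optimised at B3LYP-D3(BJ)/def2-SVP, comes to 7.3 kcal/mol at B3LYP-D3(BJ)/def2-SVP, 5.8 kcal/mol at B3LYP-D3(BJ)/6-31G(d), 10.2 kcal/mol at PBE0-D3(BJ)/def2-TZVP and 12.7 kcal/mol at ωB97X-D/6-311+G(d,p).

Now turn to the far end of the path, where the two reactants have become `CCOc1cc(C2CC2)no1`. What does the step release at each level? For the geometry's own level, the calculation gives a reaction energy that comes to -90.9 kcal/mol between the separate, relaxed molecules of the two sides, in electronic energy at B3LYP-D3(BJ)/def2-SVP in the gas phase. The single point with the other basis set brings a reaction energy that comes to -94.7 kcal/mol between the separate, relaxed molecules of the two sides, in electronic energy at B3LYP-D3(BJ)/6-31G(d)//B3LYP-D3(BJ)/def2-SVP in the gas phase. Next in the same order comes a reaction energy that comes to -93.9 kcal/mol between the separate, relaxed molecules of the two sides, in electronic energy at PBE0-D3(BJ)/def2-TZVP//B3LYP-D3(BJ)/def2-SVP in the gas phase. Your last entry is a reaction energy that comes to -90.8 kcal/mol between the separate, relaxed molecules of the two sides, in electronic energy at ωB97X-D/6-311+G(d,p)//B3LYP-D3(BJ)/def2-SVP in the gas phase.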